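The opening thought on seeing `CO[C:5](=[CH2:3])/[CH:4]=[CH:8]/COC/[CH:9]=[CH:6]/C(F)(F)F>>CO[C:5]1=[CH:4][C@@H:8]2COC[C@@H:9]2[C@@H:6](C(F)(F)F)[CH2:3]1` goes to the carbon chain, which holds two reacting units joined by a tether. C3, C5, C4 and C8 form a conjugated four-carbon unit with a methoxy group on C5, and C9 and C6 form a two-carbon unit with a trifluoromethyl group on C6. The tether runs from C8 through a methylene, an ether oxygen and a second methylene to C9. Two bonds form, C3-C6 and C8-C9. C5-C4 rises to a double bond, while C3-C5, C4-C8 and C6-C9 each drop to a single bond. The product holds a five-membered ether ring fused to a six-membered carbon ring. As drawn, from left to right, this step is an intramolecular Diels-Alder reaction.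

The forecaster reasoned that the methoxy group would push electron density toward C3 and that the trifluoromethyl group would drain density from the two-carbon unit. The forecaster thought that this pairing would lower the barrier. The tether was thought to help further by holding the reacting ends close. The forecaster reasoned that a tether of three atoms and a trans two-carbon unit would resist bending into the fused shape. The forecaster concluded that the barrier would not be very low. For the geometry, the forecaster reasoned that the tether would enforce C8-C9 and that this bond would be the more advanced one. The forecaster expected C3-C6 to be less constrained and more hindered, and it expected that bond to lag. The forecaster pictured both bonds still beyond their final lengths and the geometry already bicyclic, and it concluded that the transition state would be central.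

The energy of the step comes next. Unless something else is named, an energy here is an electronic energy at ωB97M-V/def2-TZVP on geometries from B3LYP-D3(BJ)/def2-SVP in the gas phase, and a barrier is counted from the minimum at the reactant end of the path. The calculation assigns the step a reaction energy of -40.2 kcal/mol in electronic energy between the minima at the two ends of the path at ωB97M-V/def2-TZVP//B3LYP-D3(BJ)/def2-SVP in the gas phase. The medium comes in as a test on the climb: going from the gas phase to the SMD (solvation model based on density) continuum model of acetonitrile at B3LYP-D3(BJ)/def2-SVP, in electronic energy, moves the barrier, counted from the reactant at its lowest located minimum, by 0.2 kcal/mol, which counts as about the same. Toluene is the second test: going from the gas phase to the SMD (solvation model based on density) continuum model of toluene at B3LYP-D3(BJ)/def2-SVP, in electronic energy, moves the barrier, counted from the reactant at its lowest located minimum, by 0.2 kcal/mol, which counts as about the same. For the height itself, the barrier in electronic energy above the minimum at the reactant end of the path in the gas phase, always with the saddle point and the minima on both sides as optimised at B3LYP-D3(BJ)/def2-SVP, comes to 19.3 kcal/mol at B3LYP-D3(BJ)/def2-SVP, 21.1 kcal/mol at M06-2X/6-31G(d), 24.0 kcal/mol at M06-2X/def2-TZVP, 26.1 kcal/mol at ωB97X-D/def2-TZVP and 24.7 kcal/mol at ωB97M-V/def2-TZVP. The blind forecast of 22.0 kcal/mol for the barrier in electronic energy above the minimum at the reactant end of the path at ωB97M-V/def2-TZVP//B3LYP-D3(BJ)/def2-SVP in the gas phase lies 2.7 kcal/mol under the calculated value.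

The saddle point carries a single imaginary frequency of 459i cm-1. Its optimised structure has C3-C6 measuring 2.24 Å at the transition state. The forecast of 2.40 Å for C3-C6 is 0.16 Å longer than the calculated value. The bond that closes the ether ring appears as C8-C9 measuring 2.24 Å. The forecast of 2.18 Å for C8-C9 is 0.06 Å shorter than the calculated value and counts as a hit. The product minimum then has C3-C6 measuring 1.53 Å at the product end of the path and C8-C9 measuring 1.56 Å.

A second view of the same saddle point comes from the electron count between the atoms. Bond orders are Wiberg bond orders in the IAO basis and charges are IAO charges, at B3LYP-D3(BJ)/def2-SVP. The two new bonds appear as C3-C6 with a bond order of 0.37 at the transition state and C8-C9 with a bond order of 0.33. The three drawn double bonds show C3-C5 with a bond order of 1.42, C4-C8 with a bond order of 1.50 and C6-C9 with a bond order of 1.47. The link between the two double bonds of the four-carbon unit shows C5-C4 with a bond order of 1.31.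

The course of the step can now be read from the path. Along the path the bonds change in one stage, and along the path C3-C6 and C8-C9 change together. The structure at the saddle point has a synchronicity of 0.95 at the transition state. The motion across the saddle point involves both new bonds: of the stretching of the two forming bonds in the imaginary mode, C3-C6 makes up 55%, and of the stretching of the two forming bonds in the imaginary mode, C8-C9 makes up 45%.

How far has the step come at the saddle point? C3-C6 stands at 38% of its change in bond order at the transition state, and C8-C9 stands at 34% of its change in bond order. Across the pair, the two forming bonds have made 36% of their change in bond order on average. The blind forecast that the transition state would be central does not hold: the transition state is early.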